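In `[CH:5]#[N+:8][NH-:9]` the carbon C5 carries one hydrogen and is triply bonded to N8, which bears the formal positive charge; N9, next to it, bears the formal negative charge and one hydrogen. In `C[Si](C)(C)OC[C:2]#[CH:7]` the triple bond joins C2 and C7: C7 is the terminal carbon with its hydrogen, and C2 carries the methylene group that leads through oxygen to the trimethylsilyl group. The step as drawn is `[CH:5]#[N+:8][NH-:9].C[Si](C)(C)OC[C:2]#[CH:7]>>C[Si](C)(C)OC[c:2]1[nH:9][n:8][cH:5][cH:7]1`. The step drawn here, read from left to right, is a 1,3-dipolar cycloaddition of a nitrile imine to an alkyne. Two bonds form, C5-C7 and N9-C2, and the product carries a five-membered ring made of C2, N9, N8, C5 and C7, with the methylene group on C2.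

The saddle point on this path has the reacting atoms in a ring of five atoms. Each barrier below belongs to that one saddle point. How high does it stand? And what becomes of the number as each term joins the bare electronic energy?

For the start, what follows is electronic energy at ωB97M-V/def2-TZVP on geometries from B3LYP-D3(BJ)/def2-SVP in the gas phase, with each barrier counted from the separated molecules, wherever nothing else is named. The calculation gives a 6.2 kcal/mol barrier above the separated molecules, in electronic energy at ωB97M-V/def2-TZVP//B3LYP-D3(BJ)/def2-SVP in the gas phase. Zero-point energy comes next, and with it the same structures carry a 7.6 kcal/mol barrier above the separated molecules, in electronic energy with zero-point energy at ωB97M-V/def2-TZVP//B3LYP-D3(BJ)/def2-SVP in the gas phase. Enthalpy is the following kind, with a 6.9 kcal/mol barrier above the separated molecules, in enthalpy at ωB97M-V/def2-TZVP//B3LYP-D3(BJ)/def2-SVP in the gas phase. Free energy is the next entry, and here the computed value is a 20.0 kcal/mol barrier above the separated molecules, in free energy (harmonic, 1 atm) at ωB97M-V/def2-TZVP//B3LYP-D3(BJ)/def2-SVP in the gas phase. Treating the low modes after Grimme leaves a 20.1 kcal/mol barrier above the separated molecules, in free energy (low modes after Grimme, 1 atm) at ωB97M-V/def2-TZVP//B3LYP-D3(BJ)/def2-SVP in the gas phase.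

One choice remains open, the standard state. The standard state of a free energy for dissolved species is the reference concentration at which each species is counted, in place of the reference pressure used for a gas. With harmonic modes, this choice gives an 18.1 kcal/mol barrier above the separated molecules, in free energy (harmonic, 1 M) at ωB97M-V/def2-TZVP//B3LYP-D3(BJ)/def2-SVP in the gas phase. With the low modes after Grimme, the entry is an 18.2 kcal/mol barrier above the separated molecules, in free energy (low modes after Grimme, 1 M) at ωB97M-V/def2-TZVP//B3LYP-D3(BJ)/def2-SVP in the gas phase.

There remains the place where the step leads. The path shows a reaction energy of -104.2 kcal/mol between the minima at the two ends of the path, in electronic energy at B3LYP-D3(BJ)/def2-SVP in the gas phase. The step has a reaction energy of -108.4 kcal/mol between the minima at the two ends of the path, in electronic energy at ωB97M-V/def2-TZVP//B3LYP-D3(BJ)/def2-SVP in the gas phase.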